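In `C1CC1[N+:9](=[CH2:1])[O-:8].N#CC[CH:6]=[CH2:4]>>N#CC[C@@H:6]1[CH2:1][N:9](C2CC2)[O:8][CH2:4]1`, C1-C6 and O8-C4 are the two bonds that form; C1-N9 and C6-C4 each drop to a single bond, and no bond is broken outright. The nitrone is `C1CC1[N+:9](=[CH2:1])[O-:8]`, and the alkene is `N#CC[CH:6]=[CH2:4]`. They give `N#CC[C@@H:6]1[CH2:1][N:9](C2CC2)[O:8][CH2:4]1`.

The step drawn here, read from left to right, is a 1,3-dipolar cycloaddition of a nitrone to an alkene.

Consider the nitrone's three reacting atoms in turn. C1 is a methylene end with two hydrogens and no other substituent, and it is joined to N9 by the drawn double bond. N9 carries the formal positive charge and, as its third substituent, a cyclopropyl group, attached through one carbon of that three-membered ring. O8 is bonded to N9 alone and carries the formal negative charge.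

The alkene has two reacting atoms. C4 is a terminal methylene with two hydrogens. C6 bears one hydrogen and a cyanomethyl group, so the cyano group stands on the methylene next to C6 and on neither alkene carbon itself. The cyano group and the cyclopropyl group both stay intact in the step as drawn.

The labels fix which end of the nitrone meets which end of the alkene. The carbon end C1 goes to the substituted carbon C6, and the oxygen end O8 goes to the terminal carbon C4. The product therefore contains a saturated five-membered ring, whose atoms run in the order C6, C1, N9, O8, C4 and back to C6. O8 and N9 stay directly attached in that ring, and both are formally neutral in the product. N9 keeps its cyclopropyl group, and C6 keeps its cyanomethyl group and its hydrogen. C6 is now a stereocentre, drawn as one configuration, while C1 and C4 are ring methylenes flanking it.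

The transition state of this step is the endo one, and at this saddle point the reacting atoms form a ring of five atoms. A path was followed from that saddle point down to both ends, to the complex of the two partners on one side and to the product on the other. The question for that path is how far C1-C6 and O8-C4 have come at the saddle point.

At B3LYP-D3(BJ)/def2-SVP in the gas phase: electronic energies, counted from the complex of the two partners; a bond's progress is the share made of its change in Wiberg bond order between the path's two ends. The barrier comes to 15.3 kcal/mol, the reaction energy to -18.9 kcal/mol. The saddle point has C1-C6 at 2.10 Å (bond order 0.45) and O8-C4 at 2.09 Å (bond order 0.39). There the two forming bonds have come 42% of their way on the mean; in its class, 415 steps computed alike, the median is 39% and eight of ten lie between 30% and 42%: this step lies at the upper edge of that span, within a point of its end. Of these steps the half with a reaction energy of -20.9 kcal/mol or under has its saddle points at a median of 37%, the other half at 41%: in this class the bonds have come less far at the saddle points of the more downhill steps; this step is of the less downhill half. Three classes, computed alike and ordered by their median reaction energies, each with that median and, behind it, the median of how far the bonds have come at its saddle points: 405 steps of the kind a 1,3-dipolar cycloaddition of a sulfine (a thiocarbonyl oxide) to an alkyne: -57.5 kcal/mol, 30%; this step's own class, 415 steps: -20.9 kcal/mol, 39%; 74 steps of the kind a loss of dinitrogen from a 2,5-disubstituted tetrazole to a nitrile imine: +20.4 kcal/mol, 68%. A next step of this step's class has 9 points to allow for around the class's median: eight of ten or more of its steps keep within that; less far the more downhill that next step is. At the more reliable ωB97M-V/def2-TZVP the median reaction energy for the 1,3-dipolar cycloaddition of a sulfine to an alkyne would be about -50 kcal/mol in place of -57.5 kcal/mol.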